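What the forecaster could see was the drawing of one molecule turning into another: `N[CH2:3]CC[CH:4]=[O:5]>>N[CH:3]1CC[CH:4]1[OH:5]`. It also saw the list of bonds that change, the level and the medium, and it saw nothing of any number from the calculation. Read plainly, the left side is an open chain with an amino group on C3 and an aldehyde at the far end, where C4 carries O5 as a carbonyl. C3 also carries H3, and two methylene carbons lie between C3 and C4. The right side holds the same atoms with a ring of four carbons, the amino group still on C3 and a hydroxyl group on C4. Nothing comes in from outside; one molecule rearranges on its own. To get there, C3-C4 forms, O5-H3 forms, C3-H3 breaks and C4-O5 drops to a single bond.

The forecaster pictured C3 attacking the carbonyl carbon as H3 moved across to O5. It reasoned that H3 sat on a saturated carbon with no alkene nearby to pull electrons toward the new carbon-carbon bond. It judged the step harder than an ordinary carbonyl-ene reaction for that reason. The forecaster reasoned that a strong carbon-hydrogen bond and the carbonyl pi bond would both have to go, and that closing a four-membered ring would add to the bill. The forecaster argued that the lone pair of the amino group would help with positive character on C3 as H3 left, and that it would weaken C3-H3. It concluded that this help would lower the barrier against a plain hydrocarbon chain, but that the step would still not be cheap and the reaction would run uphill. It reasoned that an uphill step with a hydrogen moving from carbon to a more electronegative oxygen should put H3 roughly midway. C3-H3 should be clearly stretched at the saddle point, and O5-H3 should be close to formed but still somewhat long. The forecaster expected the saddle point as a whole to be central.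

Now the calculation. What follows is electronic energy at ωB97M-V/def2-TZVP on geometries from B3LYP-D3(BJ)/def2-SVP in the gas phase wherever nothing else is named, with each barrier counted from the minimum at the reactant end of the path. How high is the climb from the open chain to the top of the path? Keeping the structures of the saddle point and of the minima on both sides as B3LYP-D3(BJ)/def2-SVP gave them, the barrier in electronic energy above the minimum at the reactant end of the path in the gas phase is 87.2 kcal/mol at B3LYP-D3(BJ)/def2-SVP, 87.2 kcal/mol at M06-2X/def2-TZVP and 87.3 kcal/mol at ωB97M-V/def2-TZVP. The blind forecast of 58.0 kcal/mol for the barrier in electronic energy above the minimum at the reactant end of the path at ωB97M-V/def2-TZVP//B3LYP-D3(BJ)/def2-SVP in the gas phase came out 29.3 kcal/mol too low. For the whole change from open chain to ring, the calculation has a reaction energy of 11.8 kcal/mol in electronic energy between the minima at the two ends of the path at ωB97M-V/def2-TZVP//B3LYP-D3(BJ)/def2-SVP in the gas phase.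

Next, the atoms at the top of that climb, where lengths get help from a second measure. By bond order is meant the Wiberg bond order in the IAO basis, by charge the IAO charge, at B3LYP-D3(BJ)/def2-SVP. Start with the hydrogen in transit and the bond it leaves. That bond begins as C3-H3 measuring 1.11 Å at the reactant end of the path. Next comes C3-H3 measuring 1.53 Å at the transition state. The forecast of 1.40 Å for C3-H3 came out 0.13 Å too short. On the oxygen side, the optimised structure has O5-H3 measuring 1.31 Å. The forecast of 1.25 Å for O5-H3 came out 0.06 Å too short, which counts as a hit. That bond ends as O5-H3 measuring 0.97 Å at the product end of the path. The ring bond between the two carbons appears as C3-C4 measuring 1.99 Å at the transition state, and it ends as C3-C4 measuring 1.57 Å at the product end of the path.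

Charges can be read atom by atom. On the travelling hydrogen the calculation has H3 with a charge of 0.09 e at the reactant end of the path, then H3 with a charge of 0.37 e at the transition state. On the carbonyl oxygen the pair is O5 with a charge of -0.38 e at the reactant end of the path, then O5 with a charge of -0.63 e at the transition state. On the carbonyl carbon it is C4 with a charge of 0.27 e at the reactant end of the path, then C4 with a charge of 0.14 e at the transition state.

How far has each bond come? The computed structure at the top has C3-C4 with a bond order of 0.42, with O5-H3 with a bond order of 0.27 and C3-H3 with a bond order of 0.19. The carbonyl shows C4-O5 with a bond order of 1.10. Put on a common scale, C3-C4 has covered 44% of the way to its product bond order, and O5-H3 has covered 32% of the way to its product bond order. For the bond being given up, C3-H3 has covered 80% of the way to its product bond order. C3-H3 is further along than C3-C4 at the transition state, and at the transition state, C3-H3 is further along than O5-H3. On average the three forming and breaking bonds stand at 52% of their change in bond order at the transition state. Along the path the bonds change in one stage. The blind forecast that the transition state would be central holds: the saddle point is central.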